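The structures in `CC/[CH:6]=[CH:2]/[C:3](C)(C)[O:5][C:9]#[N:1]>>CC[C@@H:6]([CH:2]=[C:3](C)C)[N:1]=[C:9]=[O:5]` place O5 on C3, a carbon that also carries two methyl groups. Next to C3 stands C2, double-bonded to C6, and C6 carries an ethyl group. O5 is bound to the cyano group, in which C9 is triple-bonded to N1. Reading the arrow, N1-C6 forms and O5-C3 breaks. In the same step C2-C6 drops to a single bond, C3-C2 rises to a double bond, and C9-O5 rises to a double bond. C9 ends up double-bonded to both N1 and O5. The six atoms O5, C3, C2, C6, N1 and C9 make up the ring of the transition state.

The step drawn here, read from left to right, is a [3,3]-sigmatropic rearrangement of an allylic cyanate or thiocyanate to an isocyanate or isothiocyanate.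

From these structures the forecaster reasoned that the bond from tertiary C3 to oxygen should be weak. It reasoned that C6 should be an open site for the nitrogen. The forecaster expected the isocyanate group to be far more stable than the cyanate linkage, so the shift should be intrinsically fast. The forecaster concluded that the barrier should be a low one. The reaction was expected to be strongly downhill, since the isocyanate should be much more stable than its cyanate isomer. It reasoned that a tertiary carbon-oxygen bond would be traded for a secondary carbon-nitrogen bond, and that the alkene should gain substitution.

What follows is electronic energy at ωB97M-V/def2-TZVP on geometries from B3LYP-D3(BJ)/def2-SVP in the gas phase, with each barrier counted from the reactant at its lowest located minimum, wherever nothing else is named. The calculation finds a 14.8 kcal/mol barrier at ωB97M-V/def2-TZVP//B3LYP-D3(BJ)/def2-SVP in the gas phase, in electronic energy, above the reactant at its lowest located minimum. The blind forecast of 18.0 kcal/mol for the barrier in electronic energy above the reactant at its lowest located minimum at ωB97M-V/def2-TZVP//B3LYP-D3(BJ)/def2-SVP in the gas phase turned out 3.2 kcal/mol too high.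

That figure is one of several for the same saddle point. Zero-point energy is the vibrational energy that every molecule retains even in its lowest quantum state. With that term included, the climb stands at a 13.7 kcal/mol barrier at ωB97M-V/def2-TZVP//B3LYP-D3(BJ)/def2-SVP in the gas phase, in electronic energy with zero-point energy, above the reactant at its lowest located minimum. Enthalpy comes next, with a 13.6 kcal/mol barrier at ωB97M-V/def2-TZVP//B3LYP-D3(BJ)/def2-SVP in the gas phase, in enthalpy, above the reactant at its lowest located minimum. For the method that supplied the geometries, at B3LYP-D3(BJ)/def2-SVP in the gas phase, enthalpy in place of electronic energy lowers the barrier, counted from the reactant at its lowest located minimum, by 1.2 kcal/mol. The harmonic treatment brings a 14.3 kcal/mol barrier at ωB97M-V/def2-TZVP//B3LYP-D3(BJ)/def2-SVP in the gas phase, in free energy (harmonic, 1 atm), above the reactant at its lowest located minimum. At the other standard state, this treatment has a 14.3 kcal/mol barrier at ωB97M-V/def2-TZVP//B3LYP-D3(BJ)/def2-SVP in the gas phase, in free energy (harmonic, 1 M), above the reactant at its lowest located minimum. Handling the low modes separately yields a 13.9 kcal/mol barrier at ωB97M-V/def2-TZVP//B3LYP-D3(BJ)/def2-SVP in the gas phase, in free energy (low modes after Grimme, 1 atm), above the reactant at its lowest located minimum. The same handling at the other standard state has a 13.9 kcal/mol barrier at ωB97M-V/def2-TZVP//B3LYP-D3(BJ)/def2-SVP in the gas phase, in free energy (low modes after Grimme, 1 M), above the reactant at its lowest located minimum. For the geometry method once again, at B3LYP-D3(BJ)/def2-SVP in the gas phase, free energy (low modes after Grimme, 1 atm) in place of electronic energy moves the barrier, counted from the reactant at its lowest located minimum, by 0.9 kcal/mol: the two values count as about the same.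

The step ends in the isocyanate `CC[C@@H](C=C(C)C)N=C=O`. The path closes with a -23.0 kcal/mol reaction energy at ωB97M-V/def2-TZVP//B3LYP-D3(BJ)/def2-SVP in the gas phase, in electronic energy, between the minima at the two ends of the path. Counting species by species brings a -23.0 kcal/mol reaction energy at ωB97M-V/def2-TZVP//B3LYP-D3(BJ)/def2-SVP in the gas phase, in electronic energy, between the reactant and the product, each at its lowest located minimum. The geometry method has a -28.1 kcal/mol reaction energy at B3LYP-D3(BJ)/def2-SVP in the gas phase, in electronic energy, between the minima at the two ends of the path. The blind forecast of -27.0 kcal/mol for the reaction energy in electronic energy between the reactant and the product, each at its lowest located minimum at ωB97M-V/def2-TZVP//B3LYP-D3(BJ)/def2-SVP in the gas phase turned out 4.0 kcal/mol too low.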